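How high is the barrier of the step `C[C:1]#[N+:5][CH2-:3].C/[CH:9]=[CH:6]\OC(F)(F)F>>C[C:1]1=[N:5][CH2:3][C@H:9](C)[C@@H:6]1OC(F)(F)F`, and what allowance does it carry to a next step of its class? Two bonds have to be made, C1-C6 and C3-C9, and no bond has to be broken. As drawn, from left to right, this step is a 1,3-dipolar cycloaddition of a nitrile ylide to an alkene. The ylide `C[C:1]#[N+:5][CH2-:3]` has a methyl group on C1, a carbon-nitrogen triple bond from C1 to N5, a formal positive charge on N5 and a formal negative charge on the methylene carbon C3. The alkene `C/[CH:9]=[CH:6]\OC(F)(F)F` carries a methyl group on C9 and a trifluoromethoxy group, bound through its oxygen, on C6; each of these two carbons also bears one hydrogen, and the two groups stand cis across the double bond as drawn. C1 bonds to C6, the carbon with the oxygen, and C3 bonds to C9, the carbon with the methyl group. C6-C9 drops to a single bond. The new five-membered ring of `C[C:1]1=[N:5][CH2:3][C@H:9](C)[C@@H:6]1OC(F)(F)F` runs C1, N5, C3, C9, C6, with a carbon-nitrogen double bond from C1 to N5 and no formal charge; C3 is now a ring methylene, and C6 and C9 are stereocentres, each with its hydrogen and its substituent. Counted from the separated molecules: electronic energies, gas phase, geometries from B3LYP-D3(BJ)/def2-SVP throughout. 12.2 kcal/mol at B3LYP/def2-SVP, 5.0 kcal/mol at B3LYP-D3(BJ)/def2-SVP: this step's barrier moves by -7.2 kcal/mol between the two. The 250 steps of its class computed alike show -7.2 kcal/mol in the median for that change, eight of ten between -8.7 kcal/mol and -6.1 kcal/mol: this step lies inside that span. In eight of ten or more of these steps the class's median, added to the barrier at B3LYP/def2-SVP, gave the barrier at B3LYP-D3(BJ)/def2-SVP to within 1.5 kcal/mol: on a next step of the class computed alike allow for that much. Taken as it is, this step's barrier at B3LYP/def2-SVP misses the one at B3LYP-D3(BJ)/def2-SVP by 7.2 kcal/mol; once the median is added the distance is 0.0 kcal/mol (the sum: 5.0 kcal/mol): within the allowance. This step belongs to the 250 steps counted.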